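The bonds to be made and broken in `C[C:4]([CH3:10])=[CH:3][CH-:6][N+:2]#[C:1]C(F)(F)F>>C[C:4](=[CH2:10])/[CH:3]=[CH:6]\[N:2]=[CH:1]\C(F)(F)F` are H10-C1, which forms, and H10-C10, which breaks. As drawn, from left to right, this step is a [1,6] shift of hydrogen from a methyl group, cis to the dipole on the far carbon of the vinyl group, to the nitrile carbon of a C-vinyl nitrile ylide, giving a 2-azatriene. The reactant is an open-chain ylide, and its reacting atoms C10 and C1 are the two ends of a chain of six atoms: C10, C4, C3, C6, N2, C1. H10 stands on C10, a methyl carbon attached to C4. C1, the nitrile carbon at the other end, carries the trifluoromethyl group and is joined to nitrogen by a triple bond. As drawn, the reactant has a formal negative charge on C6 and a formal positive charge on N2. On the product side, the former H10 is bonded to C1, which now carries one hydrogen beside the trifluoromethyl group, and the carbon-nitrogen bond at that atom is drawn double. C10 has become a methylene end, and C10-C4 rises to a double bond. C4-C3 drops to a single bond, and C3-C6 rises to a double bond, with C4 and N2 drawn cis across it. The product is a neutral open chain in which the double bonds at C10, C3 and C1 are drawn in the same chain of six atoms. Geometries, harmonic frequencies and energies are all computed at B3LYP-D3(BJ)/def2-SVP in the gas phase; the two reaction energies told here are taken between the reactant and the product, each at its lowest located minimum, as the product side's energy less the reactant side's; the class is one in which one molecule becomes another; each species counts as an ideal gas at 1 atm, 298.15 K; what is called the entropy term is minus the temperature times the change of entropy: plus where entropy is lost, minus where it is gained. This step's reaction energy is -22.6 kcal/mol in electronic energy and -20.8 kcal/mol in free energy: a correction of +1.8 kcal/mol. By itself the entropy term is +1.3 kcal/mol: no molecule is gained or lost, so almost none of the free motion becomes vibration, or vibration free motion; the remaining +0.5 kcal/mol of the correction comes from zero-point energy and thermal enthalpy. Taking every class together, over 17,607 computed steps in which one molecule becomes another, none larger than 26 non-hydrogen atoms, the corrections have +0.1 kcal/mol as their median, and four in five of them lie from -1.6 kcal/mol to +3.1 kcal/mol; for a step whose class is not counted, that gives the rule by the count of molecules: the electronic reaction energy as it stands, margin 3.0 kcal/mol. Within the class, over 166 counted steps, the correction has its median at +2.2 kcal/mol; +1.3 kcal/mol to +3.2 kcal/mol holds four of five; this step lies inside that range. With the class known, add 2.2 kcal/mol to a further step's electronic reaction energy to get the one in free energy, with a margin of 1.0 kcal/mol, and at least four in five of the counted corrections lie that near the median; a margin here is on the correction alone, not on the reaction energy's own accuracy. Here the rule by the count of molecules leaves -22.6 kcal/mol as it stands, and the calculation gives -20.8 kcal/mol: a gap of 1.8 kcal/mol, inside that rule's margin of 3.0 kcal/mol. The class's rule yields -22.6 kcal/mol plus 2.2 kcal/mol, that is -20.4 kcal/mol, and leaves 0.4 kcal/mol to the computed -20.8 kcal/mol: inside the class's margin of 1.0 kcal/mol; on this step the class's rule is the closer of the two.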